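The bonds to make and break all stand in one line: `C=[C:7](N)[O:5]C.C[CH2:2][OH:8]>>C[CH:2]=[O:8].C[OH:5].C=[CH:7]N`. H2-C7 and H8-O5 are the two new bonds. C2-H2, O8-H8 and C7-O5 are the three that break, and C2-O8 rises to a double bond. Read as a chemist who makes things, the alcohol `C[CH2:2][OH:8]` loses two hydrogens and ends as the aldehyde `C[CH:2]=[O:8]`. H2 goes from C2 to C7, where it takes the place of O5. H8 goes from O8 to that same O5, which leaves as `CO`. What remains of the other reactant, `C=C(N)OC`, is `C=CN`, with its amino group and its carbon-carbon double bond still in place.

The saddle point of this step, with its ring of six reacting atoms, and the minima on both sides were optimised at B3LYP-D3(BJ)/def2-SVP. Every other level here is a single point on those geometries. How high is the barrier at the geometry's own level? What do M06-2X/def2-TZVP and ωB97M-V/def2-TZVP give on the same structures? How far does each stand from the geometry's own number?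

Unless something else is named, an energy here is an electronic energy at B3LYP-D3(BJ)/def2-SVP in the gas phase, and a barrier is counted from the separated molecules. The calculation arrives at a 61.6 kcal/mol barrier in electronic energy above the separated molecules at B3LYP-D3(BJ)/def2-SVP in the gas phase. The next single point brings a 75.6 kcal/mol barrier in electronic energy above the separated molecules at M06-2X/def2-TZVP//B3LYP-D3(BJ)/def2-SVP in the gas phase. The remaining one brings a 74.6 kcal/mol barrier in electronic energy above the separated molecules at ωB97M-V/def2-TZVP//B3LYP-D3(BJ)/def2-SVP in the gas phase.

Now the balance between the two sides of the step, with two molecules going in and three coming out. The optimised structures give a reaction energy in electronic energy between the separate, relaxed molecules of the two sides at B3LYP-D3(BJ)/def2-SVP in the gas phase that comes to 15.3 kcal/mol. The next single point supplies a reaction energy in electronic energy between the separate, relaxed molecules of the two sides at M06-2X/def2-TZVP//B3LYP-D3(BJ)/def2-SVP in the gas phase that comes to 16.0 kcal/mol. The remaining one supplies a reaction energy in electronic energy between the separate, relaxed molecules of the two sides at ωB97M-V/def2-TZVP//B3LYP-D3(BJ)/def2-SVP in the gas phase that comes to 13.8 kcal/mol.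

Back to the barrier, which is the number a chemist planning this step looks for. How far does each single point stand from the geometry's own value? Set against B3LYP-D3(BJ)/def2-SVP, M06-2X/def2-TZVP//B3LYP-D3(BJ)/def2-SVP raises the barrier, counted from the separated molecules, by 14.0 kcal/mol, both in electronic energy in the gas phase. For the remaining single point, set against B3LYP-D3(BJ)/def2-SVP, ωB97M-V/def2-TZVP//B3LYP-D3(BJ)/def2-SVP raises the barrier, counted from the separated molecules, by 13.0 kcal/mol, both in electronic energy in the gas phase.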